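Which bonds have to be made and broken in `C[n:2]1[n:9][n:5][c:8](-c2ccc(Cc3ccccc3)o2)[n:6]1>>C[N-:2][N+:6]#[C:8]c1ccc(Cc2ccccc2)o1.[N:9]#[N:5]`?

As drawn, from left to right, this step is a loss of dinitrogen from a 2,5-disubstituted tetrazole to a nitrile imine.

C8-N5 and N2-N9 are the two bonds that break. Both belong to the five-membered ring of the reactant, `C[n:2]1[n:9][n:5][c:8](-c2ccc(Cc3ccccc3)o2)[n:6]1`, which holds four nitrogen atoms and one carbon atom, in the order N2, N9, N5, C8, N6 around the ring, with N6 closing back onto N2. Cutting the ring at those two places leaves two fragments: N9 and N5, bonded to each other and to nothing else, and the chain N2, N6, C8 with its substituents.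

Now take what each ring atom carries. N2 bears a methyl group. C8 bears a furan ring, attached through one of the two carbons next to the furan oxygen. The other carbon next to that oxygen bears a benzyl group, a methylene that links the furan to a phenyl ring. N9, N5 and N6 carry no substituent. The methyl group, the furan and the benzyl group all stand outside the bonds that change, and each stays where it is.

As for what is made, the step joins no new pair of atoms. The three ring bonds that remain are C8-N6, N9-N5 and N6-N2, and two of them are drawn differently on the right-hand side. N9-N5 is the triple bond of dinitrogen, `N#N`. C8-N6 is a triple bond in the open chain `C[N-:2][N+:6]#[C:8]c1ccc(Cc2ccccc2)o1`, where C8 is bonded to N6 and the furan alone. N6 carries a formal positive charge there, and N2, still bonded to N6 and to its methyl group, carries a formal negative charge. One ring molecule on the left gives two molecules on the right.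

In this class one molecule passes through the saddle point; level, geometries and harmonic frequencies: B3LYP-D3(BJ)/def2-SVP; an ideal gas, 298.15 K, 1 atm; barriers count from the reactant at its lowest located minimum. The Gibbs free energy of activation is the electronic barrier plus the changes in zero-point energy and thermal enthalpy, plus the entropy term, which is minus the temperature times the change in entropy. A correction of -4.6 kcal/mol leads from 43.3 kcal/mol in electronic energy to 38.7 kcal/mol in free energy. The entropy term alone comes to -1.5 kcal/mol: a single molecule keeps its translation and nearly all its rotation on the way to the saddle point. 197 reactions counted for the class: a median correction of -4.7 kcal/mol, four in five between -5.0 kcal/mol and -4.1 kcal/mol; here it lies inside that range. A margin of 0.6 kcal/mol around the electronic barrier less 4.7 kcal/mol took in at least four in five of these reactions: keep it for a further reaction. What the median correction gives here, 38.6 kcal/mol, misses the computed 38.7 kcal/mol by 0.1 kcal/mol: inside the margin.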